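The reaction as drawn is `[N:8](Cc1ccc([C@H]2CN(C)CCC2)cc1)(CC(C)C)C.C[CH2:2][Br:7]>>CC(C)C[N@+:8](C)(Cc1ccc([C@@H]2CCCN(C)C2)cc1)[CH2:2]C.[Br-:7]`. In the substrate, N8 carries three carbon groups: a methyl group, an isobutyl group and the methylene of a benzyl group. The benzene ring of that benzyl group bears, para to the methylene, a ring of six atoms with a second nitrogen, itself methylated. In the bromoethane, C2 carries a methyl group, two hydrogens and Br7.

The drawing shows a substitution of halide by a tertiary amine.

Two bonds change: N8-C2 forms and C2-Br7 breaks. In the product N8 bears four carbon groups and a formal positive charge, and Br7 stands alone as bromide. How high is the saddle point between these two sides, and is that height one number or several?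

One convention holds for what comes: values are gas-phase electronic energy, measured from the isolated molecules, except where stated. The geometries and energies were taken from the neural network potential OrbMol v2. On this footing the saddle point of the step lies at a 25.1 kcal/mol barrier, in electronic energy, above the separated molecules. The barrier comes from a single initial conformer.

What becomes of that number when the kind of energy changes? The menu of kinds here runs directly to free energy. In the treatment of low modes after Grimme, the entropy of each vibration lies between that of a harmonic oscillator and that of a free rotor, the softer vibrations closer to the rotor, while zero-point energy and enthalpy stay harmonic. Free energy (298 K and 1 atm, Grimme's treatment of low modes) in place of electronic energy raises the barrier counted from the separate molecules by 14.8 kcal/mol. The step then stands at a 39.9 kcal/mol barrier, in free energy, above the isolated molecules.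

From where is the count made? The two partners offer a second zero, the minimum that they form with each other. From the partners' complex the electronic barrier is 4.2 kcal/mol higher than from the separate molecules. Taken from there, the step shows a 29.3 kcal/mol barrier, in electronic energy, above the complex of both partners. Its counterpart for the other kind of energy is a 32.2 kcal/mol barrier, in free energy, above the complex of both partners. The potential aims to copy ωB97M-V/def2-TZVPD.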